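`COC(=O)O[C:9]1=[C:10](F)[C:6](=[O:3])[C:5](=[O:1])[O:8]1>>COC(=O)O[C:9]([C:10](F)=[C:6]=[O:3])=[O:8].[C-:5]#[O+:1]`

`Fc1ccc([C:9]2=[C:10](F)[C:6](=[O:3])[C:5](=[O:1])[O:8]2)cc1>>[O+:1]#[C-:5].Fc1ccc([C:9](=[O:8])[C:10](F)=[C:6]=[O:3])cc1`

As drawn, from left to right, either reaction is a loss of carbon monoxide from a furan-2,3-dione to an alpha-oxoketene.

Common to the methoxycarbonyloxy member and the 4-fluorophenyl member is a five-membered ring of four carbons and one oxygen. Its atoms, in order, are O8, C5, C6, C10 and C9, with C9 bonded back to O8. C5 carries the carbonyl oxygen O1, C6 carries the carbonyl oxygen O3, C10 carries a fluorine, and C10 and C9 share the double bond of the ring. In both reactions two bonds break, O8-C5 and C5-C6, and no bond forms between atoms that were apart. C5 leaves with O1 as carbon monoxide. Of the bonds that remain, C5-O1 rises to a triple bond, O8-C9 rises to a double bond, C6-C10 rises to a double bond, and C10-C9 drops to a single bond. The chain C10, C6, O3 is the ketene unit of the product, and C9 with O8 is the carbonyl next to it.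

The one group that is changed stands on C9. In the methoxycarbonyloxy member it is joined to C9 through an oxygen atom, and that oxygen bears a carbonyl carbon with a methoxy group. In the 4-fluorophenyl member a benzene ring is joined to C9 through a ring carbon, with a fluorine at the opposite position of that ring. C9 is an end of neither breaking bond. It is bonded to O8, an end of O8-C5. The products of each reaction are carbon monoxide and an alpha-oxoketene that still holds the group on C9.

A gap is called only where it is larger than 1.0 kcal/mol; no structure is optimised anew in the solvent model: the geometries are the gas-phase ones; both members' barriers are counted from the reactant at its lowest located minimum; the barriers are given in electronic energy, all of them at B3LYP-D3(BJ)/def2-SVP. In the gas phase one finds a barrier of 22.6 kcal/mol for the methoxycarbonyloxy member and of 35.9 kcal/mol for the 4-fluorophenyl member; the gap is 13.3 kcal/mol, and the lower barrier is the methoxycarbonyloxy member's. For the methoxycarbonyloxy member the barrier in a conductor-like polarizable continuum model of toluene is 23.6 kcal/mol, for the 4-fluorophenyl member it is 37.7 kcal/mol: the methoxycarbonyloxy member has the lower barrier, by 14.1 kcal/mol. The barriers move by +1.0 kcal/mol for the methoxycarbonyloxy member and by +1.8 kcal/mol for the 4-fluorophenyl member between the gas phase and the conductor-like model of toluene; the gap between the two, counted as the 4-fluorophenyl member's barrier less the methoxycarbonyloxy member's, changes from +13.3 kcal/mol to +14.1 kcal/mol, by 0.8 kcal/mol. Over 391 counted pairs, made of 284 reactions of this class, a barrier's move has a median size of 1.7 kcal/mol, a gap's move one of 0.2 kcal/mol, and eight of ten gaps move by no more than 0.5 kcal/mol; of the 226 pairs whose gap is called in the gas phase, the order in the conductor-like model of toluene is the same in 215, the reverse in none and too close to call in 11; this pair is one of those counted. Should a further pair of this class come up, the gap in the conductor-like model of toluene is usually found within 0.5 kcal/mol of the gap in the gas phase; a barrier by itself moves by 1.7 kcal/mol in the median, at least twice as far as a gap (0.2 kcal/mol); these numbers leave aside how near the continuum model comes to the truth. For this pair the gap's move is 0.8 kcal/mol: beyond the 0.5 kcal/mol that covers eight cases of ten; the order of the two holds, with the methoxycarbonyloxy member the lower in the gas phase as in the conductor-like model of toluene.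

How often such an estimate holds was counted on some computed cases of the class; for further cases it may hold less often.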